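`CC[n:5]1[n:6][c:3](-c2ccc([N+](=O)[O-])cc2)[o:7][c:2]1=O`

On the left of this drawing an ethyl group sits on N5, an aryl ring with a nitro group para to its point of attachment sits on C3, and C2 carries a carbonyl oxygen: `CC[n:5]1[n:6][c:3](-c2ccc([N+](=O)[O-])cc2)[o:7][c:2]1=O>>CC[N-:5][N+:6]#[C:3]c1ccc([N+](=O)[O-])cc1.O=[C:2]=[O:7]`. The step drawn here, read from left to right, is a loss of carbon dioxide from a 1,3,4-oxadiazol-2(3H)-one to a nitrile imine.

The starting molecule is built on a five-membered ring of two nitrogens, two carbons and one oxygen, and the carbonyl oxygen stands outside that ring. Going round it, N5 is bonded to N6, N6 to C3, C3 to O7, O7 to C2, and C2 back to N5. The right-hand side holds two separate molecules. One is an open chain: the ethyl group on N5, then N6, then C3, which still carries the aryl ring. The other is carbon dioxide, made up of C2, O7 and the carbonyl oxygen of the starting ring, with C2 double-bonded to both oxygens. Two ring bonds break, C3-O7 and N5-C2, and the ring comes apart into those two molecules. The product side has no bond between atoms that were unbonded on the left. What is new there is the bond multiplicity: C3-N6 is double in the ring and triple in the open chain, and C2-O7 is single in the ring and double in the carbon dioxide. As drawn, N5 in the open chain bears a formal negative charge and N6 a formal positive one, and both are neutral in the ring.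

Both levels are run on one set of geometries, from B3LYP-D3(BJ)/def2-SVP; the energies are electronic, in the gas phase; reaction energies are differences between the separate, relaxed molecules of the two sides. From B3LYP-D3(BJ)/def2-SVP to ωB97M-V/def2-TZVP this step's reaction energy goes from 49.2 kcal/mol to 54.1 kcal/mol; the shift is +4.9 kcal/mol. Among the 111 steps counted for this class, the shift has its median at +4.0 kcal/mol; +3.3 kcal/mol to +4.9 kcal/mol holds eight of ten; this step, one of those counted, lies at the upper end of that span. Given a further step of the class, add 4.0 kcal/mol to its reaction energy at B3LYP-D3(BJ)/def2-SVP to estimate the one at ωB97M-V/def2-TZVP, give or take 0.9 kcal/mol, that span's farthest reach from its median; the margin is on the shift between the two levels alone, not on how accurate either level is. On this step: 49.2 kcal/mol plus 4.0 kcal/mol gives 53.2 kcal/mol; at ωB97M-V/def2-TZVP the calculation gives 54.1 kcal/mol, a gap of 0.9 kcal/mol, inside the margin.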